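Looking at `n1c2[n:6]ccc(c2ns1)N1[C@H](CCC1)COc1ccccc1Cl.[Cl:9][CH2:2]C(NC)=O>>c1c(OC[C@@H]2N(CCC2)c2cc[n+:6]([CH2:2]C(=O)NC)c3c2nsn3)c(Cl)ccc1.[Cl-:9]`, the forecaster reasoned that two neutral partners should become a separated ion pair. It expected N6 to attack C2 from the back side and to expel chloride in one substitution.

The step is a displacement of halide from an alkyl halide by the ring nitrogen of a pyridine-type heteroarene. The substrate `c1c(N2CCC[C@@H]2COc2ccccc2Cl)c2nsnc2[n:6]c1` holds N6 in a six-membered ring fused to a five-membered ring with sulfur and two nitrogens, and a pyrrolidine nitrogen is attached to that six-membered ring. In the chloroacetamide `CNC(=O)[CH2:2][Cl:9]`, C2 bears Cl9 and is joined to the amide carbonyl carbon. N6-C2 forms and C2-Cl9 breaks, and in the product `C(Oc1ccccc1Cl)[C@@H]1N(c2cc[n+:6]([CH2:2]C(NC)=O)c3nsnc32)CCC1` N6 carries a formal positive charge beside the chloride `[Cl-]`.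

How high should the barrier be? The forecaster reasoned that the amide carbonyl next to C2 should activate that carbon. The amide hydrogen might stay turned toward the departing chloride and stabilise it. The pyrrolidine nitrogen was thought to donate through the ring, which should raise the nucleophilicity of N6 and stabilise the pyridinium charge. The fused thiadiazole should withdraw electron density and oppose this. On balance the forecaster judged that the activating features should outweigh it.

What lengths should the two changing bonds have at the transition state? The forecaster pictured C2-Cl9 stretched past its normal length. N6-C2 should be longer than the final bond, though well developed.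

Behind the geometries and energies stands a neural network potential named OrbMol v2. The zero is the two partners' complex, in gas-phase electronic energy, except where stated. For this step the computation gives a 30.6 kcal/mol barrier. The blind guess of 21.0 kcal/mol for the barrier was 9.6 kcal/mol too low. The barrier comes from a single initial conformer.

Now the electronic picture of the saddle point. GFN2-xTB gave the Wiberg bond orders and the charges. How far have the two bonds changed there? The optimised structure shows N6-C2 with a bond order of 0.43 in the transition state and C2-Cl9 with a bond order of 0.42. And where does the charge stand? The substrate has given up charge at the transition state, and the chloroacetamide has taken up charge at the saddle point.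

Next comes the carbon-chlorine bond. The chloroacetamide shows C2-Cl9 of length 1.79 Å at the path's start. The saddle point has a C2-Cl9 separation of 2.38 Å in the transition state. The guess of 2.30 Å for C2-Cl9 ended up 0.08 Å too short.

What remains is the nitrogen-carbon bond, which the reactants lack. The computed structures have N6-C2 at 1.46 Å at the end of the path and N6-C2 measuring 1.92 Å in the transition structure. The forecast of 2.00 Å for N6-C2 ended up 0.08 Å too long. The potential was fitted to ωB97M-V with def2-TZVPD.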